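Question: when `FC=[C:4]=[O:1]` and `CO[CH:9]=[C:5]=O` combine to give `CO[C@@H:9]1/[C:4](=C/F)[O:1][C:5]1=O`, where on the path does the transition state lie, how high is it, and how do the new bonds come into being?

Answer: at the reactant end the partners are the two molecules as drawn, with no bond between them. In `[O:1]=[C:4]=CF`, C4 has a double bond to O1 and a second double bond to the carbon that bears the fluorine. In `CO[CH:9]=[C:5]=O`, C9 bears the methoxy group and a hydrogen and has a double bond to C5, and C5 has a double bond to its own oxygen.

As drawn, from left to right, this step is a [2+2] cycloaddition of two ketenes to a 4-alkylidene beta-lactone (the diketene type).

The drawn product `CO[C@H:9]1[C:5](=O)[O:1]/[C:4]1=C\F` holds a four-membered ring. Going round it, C9 is bonded to C4, C4 to O1, O1 to C5, and C5 to C9. Outside the ring, C4 keeps its double bond to the carbon that bears the fluorine, C5 keeps its double bond to its own oxygen, and C9 keeps the methoxy group. Each partner thus puts two atoms into the ring: C4 and O1 from one, C9 and C5 from the other. Two bonds form, C9-C4 and C5-O1. C9-C5 drops to a single bond, and C4-O1 drops to a single bond.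

Three things are open. Where on the path does the transition state lie? How high is the barrier? Do C9-C4 and C5-O1 change together or one after the other?

Two conventions come in here. What follows is electronic energy at B3LYP-D3(BJ)/def2-SVP in the gas phase wherever nothing else is named, with each barrier counted from the complex of the two partners. By bond order is meant the Wiberg bond order in the IAO basis, by charge the IAO charge.

The two gaps to look at are the one between C9 and C4 and the one between C5 and O1. 2% into the stretch of the path in which the bonds change, the electronic energy at B3LYP-D3(BJ)/def2-SVP in the gas phase stands at 4.2 kcal/mol above the complex of the two partners; C9-C4 is 2.48 Å long (bond order 0.09), C5-O1 is 2.82 Å long (0.03).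

The next place to look is the top of the climb. The transition state lies at 32% of the stretch of the path in which the bonds change, and judged by how far the bond changes have come, the transition state is early. What do C9-C4 and C5-O1 look like at this structure? 32% into the stretch of the path in which the bonds change, the electronic energy at B3LYP-D3(BJ)/def2-SVP in the gas phase stands at 10.4 kcal/mol above the complex of the two partners; C9-C4 is 1.95 Å long (bond order 0.40), C5-O1 is 2.52 Å long (0.10). Which of the two has come further there? At the transition state, C9-C4 is further along than C5-O1.

For the height, the calculation gives a barrier of 10.4 kcal/mol in electronic energy above the complex of the two partners at B3LYP-D3(BJ)/def2-SVP in the gas phase. Beside it stands a barrier of 10.3 kcal/mol in electronic energy above the complex of the two partners at ωB97M-V/def2-TZVP//B3LYP-D3(BJ)/def2-SVP in the gas phase.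

There remains the sequence of the two bonds along the whole stretch. Along the path C9-C4 changes before C5-O1. Each bond can be placed on the same scale. C9-C4 reaches half of its change at 36% of the stretch of the path in which the bonds change, and C5-O1 reaches half of its change at 68% of that stretch. How many stages has the path? The path has a single stage.

The last place to look is the other side of the climb, with the same two gaps in view. 97% into the stretch of the path in which the bonds change, the electronic energy at B3LYP-D3(BJ)/def2-SVP in the gas phase stands at 31.6 kcal/mol below the complex of the two partners; C9-C4 is 1.52 Å long (bond order 0.93), C5-O1 is 1.46 Å long (0.90). The point at 97% of that stretch is not the path's end: its energy stands 11.2 kcal/mol above the minimum at the product end of the path. The computed step has a -42.8 kcal/mol reaction energy in electronic energy between the minima at the two ends of the path at B3LYP-D3(BJ)/def2-SVP in the gas phase.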